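`C[C:3][O:5]C.CC(C)[SiH:2](C)C`

Three bonds are at stake here: C3-Si2 forms, C3-H2 forms and Si2-H2 breaks, in the reaction `C[C:3][O:5]C.CC(C)[SiH:2](C)C>>CC(C)[Si:2](C)(C)[C@@H:3](C)[O:5]C`. The step drawn here, read from left to right, is an insertion of a singlet carbene into the Si-H bond of a hydrosilane. What do you have on the reactant side? You have two separate molecules. The one written `C[C:3][O:5]C` is the carbene, and its carbene carbon is C3, a carbon drawn with two bonds and no hydrogen. Which groups does C3 carry? A methoxy group, attached through O5, and a methyl group. The molecule written `CC(C)[SiH:2](C)C` is the hydrosilane, and its silicon is Si2. On Si2 you find H2, the one hydrogen on silicon, along with two methyl groups and an isopropyl group. Does the drawing show a formal charge on either molecule? You will find none. Now turn to the product side, where you have one molecule, `C[O:5][C@H:3](C)[Si:2](C)(C)C(C)C`. Where does H2 stand in it? It stands on C3, and Si2 stands on C3 as well, so the two atoms that shared a bond in the hydrosilane are now both attached to the former carbene carbon. What is new at C3 in the drawing? It now bears four different groups, and the product is drawn as one of its two mirror forms.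

Geometries, harmonic frequencies and energies are all computed at B3LYP-D3(BJ)/def2-SVP in the gas phase; throughout this class two molecules become one; the two reaction energies told here are taken between the separate, relaxed molecules of the two sides, as the product side's energy less the reactant side's. For this step the calculation gives a reaction energy of -75.5 kcal/mol in electronic energy and of -70.5 kcal/mol with zero-point energy: its correction is +5.0 kcal/mol. Every vibration keeps some energy even at absolute zero, its zero-point energy; one molecule made from two has more vibrations than the two had together. Over all 22,029 computed steps in which two molecules become one, whatever their class, none larger than 28 non-hydrogen atoms, the corrections have their median at +4.5 kcal/mol; +3.4 kcal/mol to +5.6 kcal/mol holds four in five; where no class is known, add 4.5 kcal/mol to the electronic reaction energy and keep a margin of 1.1 kcal/mol. That margin comes from the classes counted, most of them cycloadditions, and holds less often outside them. In this one class 39 steps are counted: median correction +5.0 kcal/mol, four fifths of them between +4.4 kcal/mol and +5.6 kcal/mol; the step told here stands inside that range. The reaction energy with zero-point energy of a further step of this class is estimated by its electronic reaction energy plus 5.0 kcal/mol, the margin being 0.6 kcal/mol, that range's farthest reach from its median; the margins told here describe the correction's spread, not the reaction energy's accuracy. This step by the coarser rule: -71.0 kcal/mol, against -70.5 kcal/mol from the calculation, a gap of 0.5 kcal/mol, inside that rule's margin of 1.1 kcal/mol. The class's rule on this step: -75.5 kcal/mol plus 5.0 kcal/mol gives -70.5 kcal/mol, which is the computed value to the tenth; the nearer estimate is the class's.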